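`CC(C)/[CH:5]=[S+:8]/[O-:4].C[CH:2]=[CH2:1]`

What happens to the barrier of this sulfine addition if the methyl group on the alkene is replaced by a trifluoromethyl group?

Let us start with the drawing, and take it slowly. The sulfine `CC(C)/[CH:5]=[S+:8]/[O-:4]` carries an isopropyl group on its carbon C5, and C5 is joined to S8, which bears the oxygen O4. The alkene has two ends. C1 is a bare methylene end, and C2 carries the group that varies: a methyl group in `C=CC` and a trifluoromethyl group in `C=CC(F)(F)F`. For the methyl member, the whole reaction with its labels is `CC(C)/[CH:5]=[S+:8]/[O-:4].C[CH:2]=[CH2:1]>>CC(C)[C@H:5]1[S:8][O:4][CH2:1][C@@H:2]1C`. Two bonds form, C5-C2 and O4-C1, and a ring of five atoms closes. The varied group thus sits directly on an atom of a forming bond, and nothing else differs between the two members. Both are followed along the exo path.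

From the structures alone, the forecaster reasoned that negative charge would build at C2 as O4 came up to C1. The forecaster reasoned that a methyl group on C2 would destabilize that charge by its electron release. The forecaster expected a trifluoromethyl group to stabilize that charge and to leave C1 the more electron-poor end of the double bond. The forecaster concluded that the trifluoromethyl member would have the lower barrier. The forecaster guessed a size for the gap between the two barriers as well.

For the energies, barriers are counted from the separated molecules; unless something else is named they are given in electronic energy, in the gas phase, at ωB97M-V/def2-TZVP//B3LYP-D3(BJ)/def2-SVP. The blind forecast that the trifluoromethyl member would have the lower barrier holds: the barrier in electronic energy above the separated molecules at ωB97M-V/def2-TZVP//B3LYP-D3(BJ)/def2-SVP in the gas phase for the trifluoromethyl member, 19.0 kcal/mol, is lower than that for the methyl member, 22.5 kcal/mol. On the size of the gap, the blind forecast of 2.5 kcal/mol for the gap by which the trifluoromethyl member would lie below the other, both barriers taken in electronic energy above the separated molecules at ωB97M-V/def2-TZVP//B3LYP-D3(BJ)/def2-SVP in the gas phase, came out 1.0 kcal/mol too small, which counts as a hit. Going from one member to the other, the barrier in electronic energy above the separated molecules at ωB97M-V/def2-TZVP//B3LYP-D3(BJ)/def2-SVP in the gas phase of the trifluoromethyl member lies 3.5 kcal/mol below that of the methyl member.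

Now let us look inside the two transition states. By bond order is meant the Wiberg bond order in the IAO basis, by charge the IAO charge, at B3LYP-D3(BJ)/def2-SVP. Take the two forming bonds in each member. C5-C2 and O4-C1 are about equally far along at the transition state of the methyl member. At the transition state of the trifluoromethyl member, O4-C1 and C5-C2 are about equally far along. The transition state is early in both members, and the two members are about the same in the mean share of their change in bond order that the two forming bonds have made, the charge on C5 and the synchronicity, all at the transition state.

Next come the charges on the atoms of the new bonds. Start at C2, the atom that carries the varied group: the charge on C2 at the transition state of the methyl member, -0.15 e, is more positive than that at the transition state of the trifluoromethyl member, -0.26 e. At the methylene end, the charge on C1 at the transition state of the methyl member, -0.20 e, is more negative than that at the transition state of the trifluoromethyl member, -0.16 e. On the oxygen, the charge on O4 at the transition state of the methyl member, -0.70 e, is more negative than that at the transition state of the trifluoromethyl member, -0.67 e.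

Then comes the end of the step, where the reaction energy in electronic energy between the separate, relaxed molecules of the two sides at ωB97M-V/def2-TZVP//B3LYP-D3(BJ)/def2-SVP in the gas phase for the methyl member, -35.3 kcal/mol, is higher than that for the trifluoromethyl member, -37.8 kcal/mol. One last pair of barriers is left for you to weigh: the barrier in electronic energy above the separated molecules at B3LYP-D3(BJ)/def2-SVP in the gas phase for the methyl member, 11.6 kcal/mol, is higher than that for the trifluoromethyl member, 6.9 kcal/mol.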